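I start with what is drawn. The reactant is `O[C@@H]1C[CH2:8][CH:3]=[C:7]1[CH3:6]`, a five-membered carbon ring. C7 and C3 share the ring double bond. C7 bears the methyl carbon C6, and H6 is one of the methyl hydrogens. C8 is the ring methylene next to C3, and H8 sits on it. The carbinol carbon with its hydroxyl group is joined to C7 on the other side. The hydroxyl oxygen is no reacting atom.

Now the bonds. C6-H6 breaks. C8-H8 breaks. H6-H8 forms, and dihydrogen leaves. In the carbon chain, C6-C7 rises to a double bond, C7-C3 drops to a single bond, C3-C8 rises to a double bond. The products are `[CH2:6]=[C:7]1[CH:3]=[CH:8]C[C@H]1O` and `[H][H]`. The reacting atoms H8, C8, C3, C7, C6 and H6 make a ring of six atoms at the transition state.

What would one expect from the structures alone? The forecaster reasoned that six electrons could shift around this ring in a single pass, so the path should be one smooth stage with no intermediate. It reasoned that two strong bonds to hydrogen would be traded for one bond between the hydrogens and one extra pi bond. The forecaster judged the driving force to be weak, and it expected a high barrier. The forecaster thought that H8 was the more loosely bound hydrogen, being secondary and allylic. C8-H8 should therefore change before the bond between the two hydrogens. The forecaster assumed an energy-consuming reaction, so the transition state should lie late.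

Now I walk the path. I fix my conventions before any number: unless something else is named, an energy here is an electronic energy at B3LYP-D3(BJ)/def2-SVP in the gas phase, and a barrier is counted from the minimum at the reactant end of the path. Also, by bond order is meant the Wiberg bond order in the IAO basis.

I look at the start of the stretch and ask where the two hydrogens stand relative to each other and to their carbons. In the calculation, at 6% of the stretch of the path in which the bonds change the electronic energy at B3LYP-D3(BJ)/def2-SVP in the gas phase is 61.2 kcal/mol above the minimum at the reactant end of the path, with H6-H8 at 1.68 Å (bond order 0.04), C6-H6 at 1.16 Å (0.87), C8-H8 at 1.17 Å (0.86).

Next question: how high is the top? The computed path has a barrier of 86.3 kcal/mol in electronic energy above the minimum at the reactant end of the path at B3LYP-D3(BJ)/def2-SVP in the gas phase. A single-point energy on the same geometry yields a barrier of 91.3 kcal/mol in electronic energy above the minimum at the reactant end of the path at ωB97M-V/def2-TZVP//B3LYP-D3(BJ)/def2-SVP in the gas phase. On the height, the blind forecast of 65.0 kcal/mol for the barrier in electronic energy above the minimum at the reactant end of the path at B3LYP-D3(BJ)/def2-SVP in the gas phase lies 21.3 kcal/mol under the calculated value.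

Where on the stretch is that top? I check the location: the transition state lies at 36% of the stretch of the path in which the bonds change. The blind forecast that the transition state would be late does not hold: judged by how far the bond changes have come, the transition state is central.

Which bond moves when? I take the two bonds to hydrogen as a pair, and along the path C8-H8 and C6-H6 change together. Concerning the sequence with the new bond, the blind forecast that C8-H8 would change before H6-H8 along the path does not hold: along the path C8-H8 and H6-H8 change together.

Does anything interrupt the run from one end to the other? As to the shape of the path, the forecast that the path would run in one stage holds: the path runs in one stage.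

One more place to look: the product end. What I want to see there is the separation of the dihydrogen unit from C6 and C8. The optimised path shows that at 98% of the stretch of the path in which the bonds change the electronic energy at B3LYP-D3(BJ)/def2-SVP in the gas phase is 61.7 kcal/mol above the minimum at the reactant end of the path, with H6-H8 at 0.79 Å (bond order 0.93), C6-H6 at 2.10 Å (0.05), C8-H8 at 2.13 Å (0.04).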